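The question is which bonds change in the step `C[SiH:1](C)[O:7]/[CH:4]=[CH:6]\[CH:3]=[N:9]\C1OCCO1>>C[SiH:1](C)[N:9](C1OCCO1)/[CH:3]=[CH:6]\[CH:4]=[O:7]`, and what barrier the calculation finds for it. In the reactant, Si1 bears two methyl groups and one hydrogen, and its fourth bond goes to O7. O7 stands on C4, a carbon with one hydrogen that is doubly bonded to C6. C6 is singly bonded to C3, and C3 is doubly bonded to N9, the other reacting atom. N9 carries a five-membered dioxolane ring, attached through the ring carbon that lies between the two ring oxygens. The step drawn here, read from left to right, is a 1,5-shift of a silyl group from oxygen to nitrogen. N9-Si1 forms and O7-Si1 breaks in the same step. Along the chain between them, C4-O7 rises to a double bond, C6-C4 drops to a single bond, C3-C6 rises to a double bond, and N9-C3 drops to a single bond. In the product `C[SiH:1](C)[N:9](C1OCCO1)/[CH:3]=[CH:6]\[CH:4]=[O:7]`, N9 bears three single bonds, to Si1, to the dioxolane ring and to C3, and O7 is the oxygen of an aldehyde group at C4, with no bond to silicon. On geometries from B3LYP-D3(BJ)/def2-SVP throughout: electronic energies in the gas phase, with barriers from the reactant at its lowest located minimum. Between B3LYP-D3(BJ)/def2-SVP and B3LYP-D3(BJ)/def2-TZVP this step's barrier moves by +1.0 kcal/mol: from 5.1 kcal/mol to 6.1 kcal/mol. The median move among 38 steps of its class computed alike is +1.2 kcal/mol; between +0.8 kcal/mol and +2.8 kcal/mol fall eight of ten moves: this step lies inside that span. The allowance is larger than the size of the class's median move, +1.2 kcal/mol, and carries more weight; the B3LYP-D3(BJ)/def2-TZVP barrier of a next step computed alike is estimated from its B3LYP-D3(BJ)/def2-SVP barrier by adding the class's median, and 1.6 kcal/mol is the allowance: of the steps counted, eight of ten or more bear that out. With no median added, this step's two barriers, 5.1 kcal/mol and 6.1 kcal/mol, are 1.0 kcal/mol apart; the class's median added gives a sum of 6.3 kcal/mol, 0.2 kcal/mol away: within the allowance. This step is itself among the 38 steps counted.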